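The bonds to be made and broken can be read from the two sides of `CCOC(=O)c1cc[c:7](-[c:3]2[n:2][o:1][c:4](=O)[o:6]2)cn1>>CCOC(=O)c1cc[c:7]([N:2]=[C:3]=[O:6])cn1.O=[C:4]=[O:1]`: C7-N2 forms, and C7-C3, N2-O1 and C4-O6 break. As drawn, from left to right, this step is a loss of carbon dioxide from a dioxazolone to an isocyanate (the Lossen type).

What is the molecule on the left? It is a pyridine with two substituents. One is an ethyl ester group, and the other is a five-membered ring of two carbons, one nitrogen and two oxygens.

Where do these groups stand? The ester group sits on the ring carbon next to the pyridine nitrogen. The five-membered ring sits on C7, para to the carbon that bears the ester group. Each of the two ring carbons beside C7 bears a hydrogen, and one of these two carbons is bonded to the pyridine nitrogen.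

How are the atoms of the small ring joined? Going round it, C3 is bonded to N2, N2 to O1, O1 to C4, C4 to O6, and O6 back to C3. C3 is the atom that holds the pyridine, through C7-C3. N2, O1 and O6 carry no substituent. C4 bears a carbonyl oxygen outside the ring, and that oxygen stays on C4 on the right-hand side.

What changes at C7? On the left, C7 is bonded to C3. On the right, it is bonded to N2. The other ring atoms of the pyridine keep their neighbours, and the ester group appears unchanged on both sides.

What becomes of the small ring? N2-O1 breaks and C4-O6 breaks, and the ring is cut into two fragments. One fragment holds N2, C3 and O6, and C3-O6 rises to a double bond. In the isocyanate group of the product, N2 stands on C7, C3 stands between N2 and O6, and O6 is the terminal atom. The other fragment holds O1 and C4, and O1-C4 rises to a double bond. It is carbon dioxide, with C4 between O1 and the carbonyl oxygen.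

How far a bond has come means the share that it has made of its change in Wiberg bond order between the path's two ends; energies are electronic, at B3LYP-D3(BJ)/def2-SVP, in the gas phase, counted from the minimum at the reactant end of the path. The step has a barrier of 42.1 kcal/mol and a reaction energy of -47.7 kcal/mol. At the saddle point C7-N2 measures 2.16 Å (bond order 0.15), C7-C3 measures 1.53 Å (bond order 0.85), N2-O1 measures 1.92 Å (bond order 0.36) and C4-O6 measures 2.20 Å (bond order 0.16).

45%: so far, on the mean, the four forming and breaking bonds have come at the saddle point; over 206 steps of the class, computed alike, the median is 45%, and the middle eight tenths run from 44% to 46%: this step lies at that median. Halved at the median of their reaction energies, -46.1 kcal/mol, these steps show a median of 45% at the saddle points of the more downhill half and of 45% in the other half: within a point of each other: in this class the two halves do not part; this step is of the more downhill half. Over 116 classes computed alike the classes' saddle points lie at a median of 27% in the most downhill third of the classes, by their median reaction energies (-107.7 kcal/mol to -31.9 kcal/mol), of 40% in the middle third and of 51% in the third at the uphill end (-6.0 kcal/mol to +37.8 kcal/mol); this step's class, at -46.1 kcal/mol, stands in the first third; for related steps textbooks know this direction, the more downhill the earlier the saddle point, as the Hammond postulate. Within one point of the median of this step's class: there lie eight of ten or more of its steps, and so much a next step of the class has to allow for.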